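Start with what hangs on the reacting atoms. In `CC(=O)[C:9]#[N+:2][O-:4]` the carbon C9 carries an acetyl group and is tied to N2, which bears the oxide oxygen O4. In `CO/[CH:5]=[CH:6]/C#N` the alkene carbon C5 carries a methoxy group and its neighbour C6 carries a cyano group, the two groups trans across the double bond. The product `CO[C@@H:5]1[C:9](C(C)=O)=[N:2][O:4][C@H:6]1C#N` is a ring of five atoms as drawn. To get there, C9-C5 forms and O4-C6 forms in the same step, C5-C6 drops to a single bond, C9-N2 drops to a double bond, and the methoxy and cyano groups end up on adjacent ring carbons.

From the structures the forecaster mistook the methoxy-bearing end of the alkene for the nucleophilic end, which is really the cyano-bearing C6, and so reasoned that C5 would pair with the dipole carbon. It reasoned that the acetyl group should make that carbon more electrophilic, and that the methoxy group should push the alkene the other way. Both effects were expected to bring the barrier below that of a plain nitrile oxide with a simple alkene, and the forecaster thought the cyano group would pull against this without outweighing it. For the reaction energy, the forecaster argued that trading two pi bonds for two sigma bonds should release a great deal of energy. It expected lost conjugation on both partners and the trans substituents on neighbouring ring carbons to trim that release.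

Now to the energies, and the convention comes with them: barriers are counted from the separated molecules; unless something else is named they are given in electronic energy, in the gas phase, at ωB97M-V/def2-TZVP//B3LYP-D3(BJ)/def2-SVP. For this saddle point the calculation finds a barrier of 19.3 kcal/mol in electronic energy above the separated molecules at ωB97M-V/def2-TZVP//B3LYP-D3(BJ)/def2-SVP in the gas phase. On the height of the climb, the blind forecast of 11.0 kcal/mol for the barrier in electronic energy above the separated molecules at ωB97M-V/def2-TZVP//B3LYP-D3(BJ)/def2-SVP in the gas phase came out 8.3 kcal/mol too low. The ring closure itself comes with a reaction energy in electronic energy between the separate, relaxed molecules of the two sides at ωB97M-V/def2-TZVP//B3LYP-D3(BJ)/def2-SVP in the gas phase that comes to -40.3 kcal/mol. The blind forecast of -42.0 kcal/mol for the reaction energy in electronic energy between the separate, relaxed molecules of the two sides at ωB97M-V/def2-TZVP//B3LYP-D3(BJ)/def2-SVP in the gas phase came out 1.7 kcal/mol too low, which counts as a hit.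

That one barrier is a single entry among several for the same geometries. Set side by side, the barrier in electronic energy above the separated molecules in the gas phase, always with the saddle point and the minima on both sides as optimised at B3LYP-D3(BJ)/def2-SVP, comes to 13.5 kcal/mol at B3LYP-D3(BJ)/def2-SVP, 19.6 kcal/mol at B3LYP/6-31G(d), 19.7 kcal/mol at M06-2X/6-311+G(d,p), 13.6 kcal/mol at PBE0-D3(BJ)/def2-SVP and 19.3 kcal/mol at ωB97M-V/def2-TZVP. Against the geometry's own method, going from B3LYP-D3(BJ)/def2-SVP to B3LYP/6-31G(d)//B3LYP-D3(BJ)/def2-SVP, in electronic energy in the gas phase, raises the barrier, counted from the separated molecules, by 6.2 kcal/mol. Likewise, going from B3LYP-D3(BJ)/def2-SVP to M06-2X/6-311+G(d,p)//B3LYP-D3(BJ)/def2-SVP, in electronic energy in the gas phase, raises the barrier, counted from the separated molecules, by 6.2 kcal/mol. For the remaining functional, going from B3LYP-D3(BJ)/def2-SVP to PBE0-D3(BJ)/def2-SVP//B3LYP-D3(BJ)/def2-SVP, in electronic energy in the gas phase, moves the barrier, counted from the separated molecules, by 0.1 kcal/mol, which counts as about the same.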